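On seeing `F/C=C/[CH:9]=[CH:2]\[CH:7]=[C:6](\F)[CH3:5]>>F/C=C/[CH2:9]/[CH:2]=[CH:7]\[C:6](F)=[CH2:5]`, the forecaster thought of six electrons running round a closed cycle. The step drawn here, read from left to right, is a [1,5]-sigmatropic hydrogen shift. What can be read off the drawing alone? H5-C5 breaks and H5-C9 forms. C5-C6 and C7-C2 each rise to a double bond, while C6-C7 and C2-C9 each drop to a single bond. C6 bears a fluorine, and C9 bears the fluorovinyl group.

The drawing gives no height for the step and no position for the hydrogen at the saddle point, and those are the things that have to be known. The forecaster reasoned that the reactant was one conjugated triene reaching through C9 to the fluorovinyl group. It reasoned that H5 landing on C9 would interrupt this conjugation. The product should therefore lie mildly above the reactant. The barrier should then stand somewhat above that of a simple pentadiene shift. For the saddle point the forecaster pictured H5 roughly midway between C5 and C9. It expected H5-C9 to be a little shorter than H5-C5 because the step should be slightly uphill. The forecaster judged that this asymmetry would be small. It concluded that the transition state would be central.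

Now the calculation, beginning with the geometry. Where does H5 stand on the receiving side? The calculation has an H5-C9 distance of 1.10 Å at the product end of the path and an H5-C9 distance of 1.46 Å at the transition state. The forecast of 1.40 Å for H5-C9 is 0.06 Å shorter than the calculated value and counts as a hit.

What about the side that H5 departs from? The path opens with an H5-C5 distance of 1.10 Å at the reactant end of the path, and the saddle point has an H5-C5 distance of 1.45 Å at the transition state. The forecast of 1.43 Å for H5-C5 is 0.02 Å shorter than the calculated value and counts as a hit. Set side by side, H5-C9 at the transition state, 1.46 Å, and H5-C5, 1.45 Å, are about the same.

Distances say where the atoms are, but what of the bonding? Charges are IAO charges and bond orders are Wiberg bond orders in the IAO basis, at B3LYP-D3(BJ)/def2-SVP. For the two bonds to the moving hydrogen, the saddle point has a bond order of 0.44 for H5-C9 at the transition state and a bond order of 0.46 for H5-C5. The chain has to be checked as well. The two bonds drawn single in the reactant stand at a bond order of 1.39 for C5-C6 and a bond order of 1.53 for C7-C2. The two drawn double in the reactant stand at a bond order of 1.34 for C6-C7 and a bond order of 1.29 for C2-C9.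

How far along the way does that place the hydrogen's two bonds? H5-C9 has made 48% of its change in bond order, and H5-C5 has made 52% of its change in bond order. The blind forecast that the transition state would be central holds: the saddle point is central. Is the motion shared evenly along the whole path, or only at this one point? Along the path H5-C5 and H5-C9 change together, and the path has a single stage.

Does charge collect on the moving hydrogen? The calculation has H5 with a charge of 0.16 e at the reactant end of the path and H5 with a charge of 0.15 e at the transition state. The carbon it departs from carries the following: C5 with a charge of -0.41 e at the reactant end of the path and C5 with a charge of -0.39 e at the transition state. The carbon it reaches has C9 with a charge of -0.15 e at the reactant end of the path and C9 with a charge of -0.22 e at the transition state.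

That leaves the energy, the one question the geometry cannot answer. Unless something else is named, an energy here is an electronic energy at ωB97M-V/def2-TZVP on geometries from B3LYP-D3(BJ)/def2-SVP in the gas phase, and a barrier is counted from the reactant at its lowest located minimum. Between the two sides of the step stands a reaction energy of 8.2 kcal/mol in electronic energy between the separate, relaxed molecules of the two sides at ωB97M-V/def2-TZVP//B3LYP-D3(BJ)/def2-SVP in the gas phase. The summit of the path comes out as a barrier of 45.9 kcal/mol in electronic energy above the reactant at its lowest located minimum at ωB97M-V/def2-TZVP//B3LYP-D3(BJ)/def2-SVP in the gas phase. The blind forecast of 38.0 kcal/mol for the barrier in electronic energy above the reactant at its lowest located minimum at ωB97M-V/def2-TZVP//B3LYP-D3(BJ)/def2-SVP in the gas phase lies 7.9 kcal/mol under the calculated value.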